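At the reactant end of the path stands a pyridine ring with three substituents, and no new bond has been made there. The reaction as drawn is `CCC(=O)c1cc(C)[n:2][c:1]([N:8]=[N+:6]=[N-:4])c1>>CCC(=O)c1cc(C)[n:2]2[c:1](c1)[n:8][n:6][n:4]2`. The step drawn here, read from left to right, is an azide-tetrazole ring closure.

In `CCC(=O)c1cc(C)[n:2][c:1]([N:8]=[N+:6]=[N-:4])c1`, N2 is the ring nitrogen and C1 is the ring carbon beside it. C1 carries the azide chain through N8; N6 stands in the middle of that chain and N4 at its terminus, with a positive formal charge on N6 and a negative one on N4. The other ring carbon beside N2 bears a methyl group, and a propanoyl group stands on the ring carbon para to N2, attached through its carbonyl carbon.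

The product `CCC(=O)c1cc(C)[n:2]2[n:4][n:6][n:8][c:1]2c1` has a five-membered ring fused to the six-membered ring. The atoms of the new ring are N2, C1, N8, N6 and N4, and the two rings share C1 and N2. The bond that closes it is N2-N4, which joins the ring nitrogen to the chain terminus. Nothing is drawn as breaking: the chain stays attached to C1 through N8, and the methyl and propanoyl groups stand where they stood.

The energies and bond orders along this path rest on two conventions. For the numbers that come next, unless the sentence names something else, read every energy as electronic energy at B3LYP-D3(BJ)/def2-SVP in the gas phase and every barrier as measured from the minimum at the reactant end of the path. Bond orders are Wiberg bond orders in the IAO basis and charges are IAO charges. Along the path the bonds change in one stage.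

The pair to watch along the way is N2 and N4, the two atoms that the new bond joins. Once 2% of the stretch of the path in which the bonds change lies behind, the electronic energy at B3LYP-D3(BJ)/def2-SVP in the gas phase has come to 13.8 kcal/mol above the minimum at the reactant end of the path; N2-N4 measures 2.46 Å (bond order 0.09).

Where does the transition state lie? The transition state is reached at 46% of the stretch of the path in which the bonds change. How high is that saddle point? The calculation finds a 19.7 kcal/mol barrier at B3LYP-D3(BJ)/def2-SVP in the gas phase, in electronic energy, above the minimum at the reactant end of the path. Beside it stands a 19.5 kcal/mol barrier at ωB97M-V/def2-TZVP//B3LYP-D3(BJ)/def2-SVP in the gas phase, in electronic energy, above the minimum at the reactant end of the path.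

How far has the bond change come at the transition state? Judged by how far the bond change has come at the transition state, 35% (under 40% early, over 60% late), the transition state is early; the per cent of the stretch says where it lies on the way, which is another measure. At which point of the stretch does N2-N4 reach the midpoint of its change? N2-N4 reaches half of its change at 60% of the stretch of the path in which the bonds change.

The next place to look is again the pair N2 and N4. Once 97% of the stretch of the path in which the bonds change lies behind, the electronic energy at B3LYP-D3(BJ)/def2-SVP in the gas phase has come to 4.0 kcal/mol above the minimum at the reactant end of the path; N2-N4 measures 1.44 Å (bond order 1.10). The path goes on beyond the point at 97% of that stretch: the energy there is still 5.6 kcal/mol above the minimum at the product end of the path. The step comes out with a reaction energy of -1.6 kcal/mol at B3LYP-D3(BJ)/def2-SVP in the gas phase, in electronic energy, between the minima at the two ends of the path.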